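`C=C/[CH:7]=[CH:1]\[CH:8]=[CH:2]/[CH2:5]Cc1ccccc1`

A benzyl group sits on C5 and a vinyl group on C7 in the reaction as drawn: `C=C/[CH:7]=[CH:1]\[CH:8]=[CH:2]/[CH2:5]Cc1ccccc1>>C=C[CH2:7]/[CH:1]=[CH:8]\[CH:2]=[CH:5]\Cc1ccccc1`. As drawn, from left to right, this step is a [1,5]-sigmatropic hydrogen shift. The reactant is an open chain of eight carbon atoms with a phenyl ring on its benzylic end. Three carbon-carbon double bonds stand in conjugation along the chain: that of the vinyl group, C1-C7 and C2-C8. The single bond C8-C1 joins the two labelled double bonds, and each of these is drawn cis, with the chain continuing on the same side. C5 is the one saturated atom of the labelled stretch: it carries H5, a second hydrogen, the benzyl group and C2. C7 carries one hydrogen, the vinyl group and C1, while C1, C8 and C2 each carry one hydrogen. The five atoms C5, C2, C8, C1 and C7 form an unbranched run of carbon, with H5 on one end of it. H5-C5 breaks and H5-C7 forms; H5 is the one atom that changes its partner. In the same step C5-C2 rises to a double bond and C8-C1 rises to a double bond, while C2-C8 drops to a single bond and C1-C7 drops to a single bond. The phenyl ring and the vinyl group take no part in the bond changes. What is new in the product is a saturated C7, now a methylene carbon between the vinyl group and C1, and a conjugated pair of double bonds, C8-C1 drawn cis and C5-C2 drawn trans, with C5 bearing one hydrogen beside the benzyl group. Both barriers count from the reactant at its lowest located minimum, at B3LYP-D3(BJ)/def2-SVP in the gas phase, with geometries and harmonic frequencies of that level; in this class one molecule passes through the saddle point. Added here is the change in zero-point energy, the energy that a molecule's vibrations keep even at absolute zero. This reaction's barrier: 41.3 kcal/mol in electronic energy, 37.5 kcal/mol with zero-point energy; the correction is -3.8 kcal/mol. Four in five of 610 counted reactions of the class show a correction from -3.5 kcal/mol to -2.4 kcal/mol, median -3.0 kcal/mol. For a further reaction of the class: its electronic barrier less 3.0 kcal/mol, margin 0.6 kcal/mol: enough in at least four of five counted reactions. What the median correction gives here, 38.3 kcal/mol, misses the computed 37.5 kcal/mol by 0.8 kcal/mol: outside the margin.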